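At the reactant end of the path, before any bond has started to change, the molecule is `CO[C:1]1=[N:3][C@H:7](C[Si](C)(C)C)[CH2:4]1`, and the other end of the path is `CO[C:1](/[N:3]=[CH:7]\C[Si](C)(C)C)=[CH2:4]`. The reactant is a four-membered ring of one nitrogen and three carbons. Within it, C1 is joined to N3 by a double bond and to C4 by a single bond, and C7 is joined to N3 and to C4 by single bonds. The two drawn structures are isomers, and neither carries a formal charge.

The step drawn here, read from left to right, is a four-electron ring opening of a 1-azetine.

Read along the labels, the ring opens at one place: C4-C7 breaks. The four ring atoms then form an open chain that runs from C4 through C1 and N3 to C7. In the same step, C4-C1 rises to a double bond and N3-C7 rises to a double bond, while C1-N3 drops to a single bond. The drawn structures contain no new connection between atoms, and no hydrogen changes its place. C4 carries two hydrogens at both ends of the path and stands as the terminal methylene of the product. C7 carries one hydrogen at both ends.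

The substituents sit on two of the four reacting atoms. C1 and C7 share no bond, and each is joined to both N3 and C4. C1 bears a methoxy group, attached through its oxygen, in the reactant and in the product. C7 bears a trimethylsilylmethyl group: a methylene links C7 to a silicon atom that carries three methyl groups, which places the silicon two bonds from C7. N3 bears no substituent, and C4 bears only its hydrogens. C7 is a stereocentre in the reactant, drawn with a defined configuration. In the product, that stereocentre is gone, and N3-C7 is drawn as a double bond of defined configuration. Both substituents stay on their atoms from one end of the path to the other.

At B3LYP-D3(BJ)/def2-SVP in the gas phase: electronic energies, counted from the minimum at the reactant end of the path; a bond's progress is the share made of its change in Wiberg bond order between the path's two ends. The barrier comes to 39.5 kcal/mol, the reaction energy to +2.8 kcal/mol. The saddle point in numbers: C4-C7 2.24 Å (bond order 0.50). 51%: so far the breaking bond has come at the saddle point; over 284 steps of the class, computed alike, the median is 46%, and the middle eight tenths run from 44% to 50%: this step lies at the upper edge of that span, within a point of its end. These steps split at their median reaction energy, -6.2 kcal/mol: the more downhill half has its saddle points at a median of 45%, the other half at 47%: in this class the bonds have come less far at the saddle points of the more downhill steps; this step is of the less downhill half. Three classes, computed alike and ordered by their median reaction energies, each with that median and, behind it, the median of how far the bonds have come at its saddle points: 222 steps of the kind a diimide reduction of an alkene: -71.4 kcal/mol, 21%; 415 steps of the kind a 1,3-dipolar cycloaddition of a nitrone to an alkene: -20.9 kcal/mol, 39%; this step's own class, 284 steps: -6.2 kcal/mol, 46%. Within 4 points of the median of this step's class: there lie eight of ten or more of its steps, and so much a next step of the class has to allow for; less far the more downhill that next step is.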